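The forecaster could see the structures, the two bonds that change, the level and the medium, but it could see no number of the calculation. The reaction as drawn is `c1cc(ccc1)COc1ccc2[nH]c(C[N:5](CCC[CH2:2][Br:6])C3CCCCCCC3)cc2c1>>[Br-:6].c1c2c(ccc1OCc1ccccc1)[nH]c(C[N+:5]1(C3CCCCCCC3)[CH2:2]CCC1)c2`. As drawn, the step is a displacement of bromide by an amine of the same chain, which closes a ring. In the reactant N5 carries three groups: a cyclooctyl ring, a methylene linked to an indole ring, and a four-carbon chain whose terminal carbon C2 bears Br6. The indole ring bears a benzyloxy group. C2-N5 forms and Br6-C2 breaks, and bromide leaves as an anion. The organic product is a cation with a positively charged nitrogen in a saturated five-membered ring.

The forecaster reasoned that a neutral molecule should here create separated charges. In the gas phase the developing ammonium and bromide ions should find nothing to ease them, and that should push the barrier up. The forecaster expected help from the short tether, which should hold the nitrogen lone pair close to C2. It also expected C2 to react readily as an unhindered primary carbon with bromide as a good leaving group. The forecaster reasoned that backside attack should demand some bending of the chain. The forecaster judged that the groups on the nitrogen should make the fourth bond harder to form. It thought that freezing the chain rotors should cost some free energy. The forecaster concluded that these effects should balance at one figure for the barrier. The forecaster reasoned that charge separation should be costly in the gas phase, so the carbon-bromine bond should be stretched well past its normal length at the transition state. It expected the forming C2-N5 bond to be fairly advanced there and short of its final length.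

OrbMol v2 (a neural network potential) gave both energies and geometries. Gas-phase free energy (298 K, 1 atm, low modes after Grimme) is meant, measured from the minimum on the reactant side. For the ring closure the calculation gives a 26.7 kcal/mol barrier. The blind guess of 23.0 kcal/mol for the barrier lies 3.7 kcal/mol under the calculated value. The step as drawn comes with a reaction energy of -4.2 kcal/mol, from one end of the path to the other, where the products lie together as an ion pair. GFN2-xTB provided the Wiberg bond orders. In the reactant the optimised structure has Br6-C2 of length 1.95 Å at the reactant end of the path, and the saddle point shows Br6-C2 of length 2.47 Å in the transition structure. The guess of 2.55 Å for Br6-C2 is 0.08 Å longer than the calculated value. The saddle point carries a Br6-C2 bond order of 0.57, beside a C2-N5 bond order of 0.31. For the other bond, the product shows C2-N5 at 1.53 Å at the path's end, and the saddle point has C2-N5 at 2.07 Å at the saddle. The guess of 2.05 Å for C2-N5 is 0.02 Å shorter than the calculated value. The path started from one initial conformer. The potential aims to copy ωB97M-V in def2-TZVPD.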